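On the azide `COC(=O)[N:2]=[N+:9]=[N-:3]`, N2 carries the methyl ester group, N9 stands in the middle of the nitrogen chain and N3 is the bare terminal nitrogen. On the alkyne `C[C:8]#[C:4]C(OC)OC`, C8 carries a methyl group and C4 carries the carbon with the two methoxy groups. The whole step as drawn: `COC(=O)[N:2]=[N+:9]=[N-:3].COC(OC)[C:4]#[C:8]C>>COC(=O)[n:2]1[n:9][n:3][c:4](C(OC)OC)[c:8]1C`. Bonds N2-C8 and N3-C4 form. The product `COC(=O)n1nnc(C(OC)OC)c1C` has a five-membered ring holding three nitrogens and two carbons.

As drawn, from left to right, this step is a 1,3-dipolar cycloaddition of an azide to an alkyne.

The forecaster reasoned that the ester group on N2 would pull electron density away and make the azide a somewhat better acceptor. The alkyne should be close to neutral electronically, and an internal alkyne should be slower than a terminal one. The forecaster expected the electronic mismatch and the internal alkyne to set the height of the barrier. The forecaster reasoned that trading the triple bond and the cumulated azide for a ring with two new sigma bonds would release a large amount of energy. It expected the lost conjugation between azide and ester to moderate that release.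

So how high is the climb? The setting, unless another is named: electronic energy, ωB97M-V/def2-TZVP//B3LYP-D3(BJ)/def2-SVP, the gas phase, with a barrier measured from the separated molecules. For the saddle point the calculation gives a 20.1 kcal/mol barrier at ωB97M-V/def2-TZVP//B3LYP-D3(BJ)/def2-SVP in the gas phase, in electronic energy, above the separated molecules. The blind forecast of 25.0 kcal/mol for the barrier in electronic energy above the separated molecules at ωB97M-V/def2-TZVP//B3LYP-D3(BJ)/def2-SVP in the gas phase turned out 4.9 kcal/mol too high.

Next question: where does the count start? The same saddle point, taken from the other zero, comes out as a 26.5 kcal/mol barrier at ωB97M-V/def2-TZVP//B3LYP-D3(BJ)/def2-SVP in the gas phase, in electronic energy, above the complex of the two partners.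

The distance between the two zeros is worth a separate note.

Counted from the complex of the two partners the barrier in electronic energy at B3LYP-D3(BJ)/def2-SVP in the gas phase is 10.2 kcal/mol higher than counted from the separated molecules. The depth of the complex is no sharp number here: in a double-zeta basis close partners borrow each other's basis functions, and that lowers both the complex and the transition state by a few kcal/mol against the separated molecules.

Now hold the geometries fixed and change the method. On the geometries optimised at B3LYP-D3(BJ)/def2-SVP, the saddle point's and those of the minima on both sides, the barrier in electronic energy above the separated molecules in the gas phase comes to 13.4 kcal/mol at B3LYP-D3(BJ)/def2-SVP, 18.8 kcal/mol at B3LYP/6-31G(d), 12.0 kcal/mol at B3LYP-D3(BJ)/6-31G(d), 19.8 kcal/mol at ωB97X-D/6-311+G(d,p) and 20.1 kcal/mol at ωB97M-V/def2-TZVP.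

Each of these can be read as a shift against the geometry's own level. First, going from B3LYP-D3(BJ)/def2-SVP to B3LYP/6-31G(d)//B3LYP-D3(BJ)/def2-SVP, in electronic energy in the gas phase, raises the barrier, counted from the separated molecules, by 5.4 kcal/mol. Second, going from B3LYP-D3(BJ)/def2-SVP to B3LYP-D3(BJ)/6-31G(d)//B3LYP-D3(BJ)/def2-SVP, in electronic energy in the gas phase, lowers the barrier, counted from the separated molecules, by 1.4 kcal/mol. Third, going from B3LYP-D3(BJ)/def2-SVP to ωB97X-D/6-311+G(d,p)//B3LYP-D3(BJ)/def2-SVP, in electronic energy in the gas phase, raises the barrier, counted from the separated molecules, by 6.4 kcal/mol.

At B3LYP-D3(BJ)/def2-SVP, in electronic energy, a conductor-like polarizable continuum model of acetonitrile in place of the gas phase raises the barrier, counted from the separated molecules, by 2.1 kcal/mol, and at B3LYP-D3(BJ)/def2-SVP, in electronic energy, the SMD (solvation model based on density) continuum model of acetonitrile in place of the gas phase raises the barrier, counted from the separated molecules, by 1.4 kcal/mol. Then, at B3LYP-D3(BJ)/def2-SVP, in electronic energy, a conductor-like polarizable continuum model of toluene in place of the gas phase raises the barrier, counted from the separated molecules, by 1.2 kcal/mol, and at B3LYP-D3(BJ)/def2-SVP, in electronic energy, the SMD (solvation model based on density) continuum model of toluene in place of the gas phase moves the barrier, counted from the separated molecules, by 0.4 kcal/mol: the two values count as about the same.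

Last question: where does the step lead? The step ends at a -68.4 kcal/mol reaction energy at ωB97M-V/def2-TZVP//B3LYP-D3(BJ)/def2-SVP in the gas phase, in electronic energy, between the separate, relaxed molecules of the two sides. The blind forecast of -62.0 kcal/mol for the reaction energy in electronic energy between the separate, relaxed molecules of the two sides at ωB97M-V/def2-TZVP//B3LYP-D3(BJ)/def2-SVP in the gas phase turned out 6.4 kcal/mol too high. The path closes with a -59.9 kcal/mol reaction energy at ωB97M-V/def2-TZVP//B3LYP-D3(BJ)/def2-SVP in the gas phase, in electronic energy, between the minima at the two ends of the path. The calculation also has a -57.4 kcal/mol reaction energy at B3LYP-D3(BJ)/def2-SVP in the gas phase, in electronic energy, between the minima at the two ends of the path.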